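Start with the two molecules. In `O=S(=O)(c1ccccc1)/[CH:1]=[CH:7]/[CH:3]=[CH2:4]` a phenylsulfonyl group sits on C1, and C1 is double-bonded to C7. C7 is joined by a single bond to C3, and C3 is double-bonded to C4, a methylene end with no group on it. In `N#C[C:6]#[CH:2]` a cyano group sits on C6, C6 is triple-bonded to C2, and C2 carries a hydrogen and no other group. Each molecule therefore has one end with a group on it and one end without.

The step as drawn: `O=S(=O)(c1ccccc1)/[CH:1]=[CH:7]/[CH:3]=[CH2:4].N#C[C:6]#[CH:2]>>N#C[C:6]1=[CH:2][C@@H:1](S(=O)(=O)c2ccccc2)[CH:7]=[CH:3][CH2:4]1`.

The step drawn here, read from left to right, is a Diels-Alder reaction with an alkyne as the dienophile.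

Reading the labels: C4-C6 forms and C1-C2 forms. The bare methylene end C4 meets the cyano-bearing C6, and the sulfonyl-bearing C1 meets C2, the carbon with the hydrogen. C3-C7 rises to a double bond, C4-C3 drops to a single bond, and C7-C1 drops to a single bond. C6-C2 stands as a double bond in the product. The product has a six-membered carbon ring, with the cyano group still on C6 and the sulfonyl group still on C1.

At the saddle point the reacting atoms form a ring of six atoms. That saddle point and the minima on both sides were optimised at B3LYP-D3(BJ)/def2-SVP; every other level is a single point on those geometries. How high is the barrier at that level? How far does the number differ at each of the other levels, and what does the reaction energy come to at each?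

The level is B3LYP-D3(BJ)/def2-SVP in the gas phase, the energies are given in electronic energy and a barrier is counted from the separated molecules, unless something else is named.

Shifts to begin with. From B3LYP-D3(BJ)/def2-SVP to M06-2X/6-311+G(d,p)//B3LYP-D3(BJ)/def2-SVP the barrier, counted from the separated molecules, rises by 4.8 kcal/mol; both barriers are in electronic energy in the gas phase. Next, from B3LYP-D3(BJ)/def2-SVP to M06-2X/def2-TZVP//B3LYP-D3(BJ)/def2-SVP the barrier, counted from the separated molecules, rises by 6.9 kcal/mol; both barriers are in electronic energy in the gas phase. Then, from B3LYP-D3(BJ)/def2-SVP to ωB97M-V/def2-TZVP//B3LYP-D3(BJ)/def2-SVP the barrier, counted from the separated molecules, rises by 7.3 kcal/mol; both barriers are in electronic energy in the gas phase. And from B3LYP-D3(BJ)/def2-SVP to ωB97X-D/6-311+G(d,p)//B3LYP-D3(BJ)/def2-SVP the barrier, counted from the separated molecules, rises by 6.9 kcal/mol; both barriers are in electronic energy in the gas phase.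

Now the barriers themselves, in the same order of levels, with the geometry's own level at the head. On the geometries optimised at B3LYP-D3(BJ)/def2-SVP, the saddle point's and those of the minima on both sides, the barrier in electronic energy above the separated molecules in the gas phase comes to 10.8 kcal/mol at B3LYP-D3(BJ)/def2-SVP, 15.6 kcal/mol at M06-2X/6-311+G(d,p), 17.7 kcal/mol at M06-2X/def2-TZVP, 18.1 kcal/mol at ωB97M-V/def2-TZVP and 17.7 kcal/mol at ωB97X-D/6-311+G(d,p).

Now the reaction energies, in that same order. For the step as a whole the calculation finds a -71.4 kcal/mol reaction energy at B3LYP-D3(BJ)/def2-SVP in the gas phase, in electronic energy, between the separate, relaxed molecules of the two sides. Next stand a -68.8 kcal/mol reaction energy at M06-2X/6-311+G(d,p)//B3LYP-D3(BJ)/def2-SVP in the gas phase, in electronic energy, between the separate, relaxed molecules of the two sides and a -65.6 kcal/mol reaction energy at M06-2X/def2-TZVP//B3LYP-D3(BJ)/def2-SVP in the gas phase, in electronic energy, between the separate, relaxed molecules of the two sides. The remaining pair of levels has a -68.4 kcal/mol reaction energy at ωB97M-V/def2-TZVP//B3LYP-D3(BJ)/def2-SVP in the gas phase, in electronic energy, between the separate, relaxed molecules of the two sides and a -70.8 kcal/mol reaction energy at ωB97X-D/6-311+G(d,p)//B3LYP-D3(BJ)/def2-SVP in the gas phase, in electronic energy, between the separate, relaxed molecules of the two sides.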